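`N#C[C:7]1(C#N)[CH2:1][N:5]1c1ccco1`

Bonds to track: C7-C1 and N5-C1, in the step `N#C[C:7]1(C#N)[CH2:1][N:5]1c1ccco1>>N#C[C-:7](C#N)[N+:5](c1ccco1)=[CH2:1]`. The step drawn here, read from left to right, is a ring opening of an aziridine to an azomethine ylide.

Note to self, start with the reactant. `N#C[C:7]1(C#N)[CH2:1][N:5]1c1ccco1` is a three-membered ring of one nitrogen and two carbons, and it carries no formal charge. The ring atoms are N5, C1 and C7. C1 is a plain methylene: two ring bonds and two hydrogens. C7 has no hydrogen at all: two ring bonds and two cyano groups, both on that one carbon. N5 has its two ring bonds plus a third single bond to a furan ring, attached through the furan carbon next to the furan oxygen. So the substituents sit unevenly around the ring: one carbon bare, the other with both cyano groups, the nitrogen with the furan.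

Now the changes, read straight off the drawings. C7-C1 breaks, and that is the one bond lost. Nothing forms between atoms that were apart in the reactant. N5-C1 rises to a double bond. The ring bond from the nitrogen to the carbon with the cyano groups is drawn single on both sides, and the furan ring and the cyano groups are drawn the same on both sides too.

What is new in `[CH2:1]=[N+:5](c1ccco1)[C-:7](C#N)C#N`: an open chain in place of the ring, with a methylene end doubly bonded to N5, a formal plus charge on N5, and a formal minus charge on C7.

Barriers from the reactant at its lowest located minimum, in electronic energy, in the gas phase, on geometries optimised at B3LYP-D3(BJ)/def2-SVP. +7.8 kcal/mol: by so much this step's barrier moves from B3LYP-D3(BJ)/def2-SVP, 26.7 kcal/mol, to ωB97M-V/def2-TZVP, 34.5 kcal/mol. The 57 steps of its class computed alike show +8.1 kcal/mol in the median for that change, eight of ten between +7.3 kcal/mol and +8.3 kcal/mol: this step lies inside that span. A next step of this class computed alike: its barrier at B3LYP-D3(BJ)/def2-SVP plus the class's median, give or take 0.8 kcal/mol, is what to expect at ωB97M-V/def2-TZVP: it held in eight of ten or more of these steps. This step's own sum, 34.8 kcal/mol, misses its barrier at ωB97M-V/def2-TZVP by 0.3 kcal/mol: within the allowance.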